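The structure is `Cn1c([N+](=O)[O-])cnc1-c1n[n:4][c:10]([N:7]2[CH2:3][C@H:9]([CH3:2])[NH:8][C@H:1]([CH3:5])[CH2:6]2)s1`. Its far end is an imidazole ring with a methyl group on a ring nitrogen and a nitro group on the adjacent carbon. The ring carbon on the other side of that nitrogen bonds to a thiadiazole ring, whose carbon C10 carries N7 of a piperazine ring. From N7 the piperazine runs through C3, C9, N8, C1 and C6 and returns to N7. Methyl C2 sits on C9, methyl C5 sits on C1, and H8 sits on N8. The moving part, C9-C3-N7-C6-C1-N8, is this whole ring. The motion is a piperazine ring moving out of its chair. Every bond of the drawing survives the motion, and start and end are drawn alike. OrbMol v2 (a neural network potential) produced both energies and geometries.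

The forecast began from a comfortable chair, reasoning that both methyl groups, C2 and C5, sat equatorial without axial clashes, and that an axial H8 on N8 cost little, a hydrogen being small and the lone pair on N8 taking the equatorial site between the methyl-bearing carbons. It then judged N7 to be no ordinary ring amine: its lone pair was delocalised into the electron-poor thiadiazole, leaving the centre almost flat and its substituent inclined to stay coplanar with the heteroaryl ring. That flattening, it reasoned, already eased the torsions around N7, and the nitrogen centres carried fewer substituents than carbons do, so the barrier was placed a little under that of plain cyclohexane. Against this it counted the eclipsing forced on the torsions around C9 and C1 on the way to the twist-boat, with the methyl groups adding a little to the cost. In the twist form it supposed that C2 and C5 could not both stay cleanly equatorial, one likely turning roughly isoclinal, with gauche contact against the ring carbon on the other side of N8. Conjugation at N7 was thought to survive largely, with minor twisting of the thiadiazole link, and the nitroimidazole end was dismissed as a remote spectator. On these grounds it settled on a barrier on the scale of that in cyclohexane, with the twist-boat lying well up the climb.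

In the chair, C2 on C9 is equatorial, C5 on C1 is equatorial and H8 on N8 is axial. From the chair the ring passes to a twist-boat. Values are gas-phase electronic energy, counted from the first minimum, unless noted. The path climbs to a saddle point 5.9 kcal/mol above the start in electronic energy. The barrier is that of one initial conformer. The same climb carries a barrier of 6.3 kcal/mol in free energy at 298 K, low modes after Grimme. The second minimum sits 4.2 kcal/mol above the first in electronic energy. The free energy of the step at 298 K comes to 4.3 kcal/mol. The second minimum holds a barrier of 1.7 kcal/mol in electronic energy for the way back. The total of the bond angles around N7 moves from about 350° through 359° in the transition structure to about 360°. At the transition state the twist about N7-C10 (zero when flat) comes to about 5°. The potential imitates ωB97M-V/def2-TZVPD. The forecast of 10.5 kcal/mol for the barrier in electronic energy proved 4.6 kcal/mol too high. The guess for end minus start in electronic energy, 6.0 kcal/mol, proved 1.8 kcal/mol too high. This is the first leg of a ring inversion; the way on to the other chair was not computed.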